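Look at the structure with me, the way somebody without a computer has to. The forecaster reasoned that this step should be a single shift around a ring of six reacting atoms with nothing charged along the way. You can read the skeleton off the reactant `CCO/[CH:8]=[CH:9]/[O:2][CH2:5]/[CH:7]=[CH:6]\C` yourself. C8 and C9 are joined by a double bond, C9 carries O2, O2 carries the methylene C5, and C5 leads on through C7 to C6. In the product `CCO[C@H:8]([C@@H:6](C)[CH:7]=[CH2:5])[CH:9]=[O:2]` the bond C8-C6 forms and the bond O2-C5 breaks. An ethoxy group stands on C8 and a methyl group on C6.

What did the forecaster make of those two groups? It reasoned that both stand on the atoms that join, and it expected this to keep the new carbon-carbon bond long at the saddle point. The forecaster thought that the breaking of the carbon-oxygen bond would run somewhat ahead of the carbon-carbon bond. The stretch of the breaking bond should therefore be the smaller of the two distances. And the barrier? The forecaster argued that a boat arrangement should cost more than a chair would. It expected the methyl group on C6 to add something further in the boat. The forecaster concluded that the extent of bond change should be balanced between the two ends, and that the saddle point would be central.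

Now to the calculation, starting with geometry. The reacting atoms form a ring of six atoms in a boat shape, and the saddle point is marked by a single imaginary frequency of 317i cm-1. How long is the new bond there? The optimised structure has C8-C6 at 2.55 Å at the transition state, against C8-C6 at 1.55 Å at the product end of the path. The blind forecast of 2.30 Å for C8-C6 at the transition state came out 0.25 Å too short. Next you ask about the bond that is given up. It starts as O2-C5 at 1.42 Å at the reactant end of the path, and the saddle point shows O2-C5 at 2.09 Å at the transition state. On this distance, the forecast of 1.95 Å for O2-C5 came out 0.14 Å too short, which counts as a hit.

How high is the climb? You need a convention for that: unless something else is named, an energy here is a free energy (low modes after Grimme, 1 atm) at ωB97M-V/def2-TZVP on geometries from B3LYP-D3(BJ)/def2-SVP in the gas phase, and a barrier is counted from the minimum at the reactant end of the path. From the reactant minimum to the boat saddle point the calculation finds a barrier in free energy (low modes after Grimme, 1 atm) above the minimum at the reactant end of the path at ωB97M-V/def2-TZVP//B3LYP-D3(BJ)/def2-SVP in the gas phase that comes to 33.5 kcal/mol. The blind forecast of 32.0 kcal/mol for the barrier in free energy (low modes after Grimme, 1 atm) above the minimum at the reactant end of the path at ωB97M-V/def2-TZVP//B3LYP-D3(BJ)/def2-SVP in the gas phase came out 1.5 kcal/mol too low, which counts as a hit. Beyond the saddle point the step ends with a -17.5 kcal/mol reaction energy in free energy (low modes after Grimme, 1 atm) between the minima at the two ends of the path at ωB97M-V/def2-TZVP//B3LYP-D3(BJ)/def2-SVP in the gas phase.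

One question is left: how far have the bonds come at the top? A word on terms: by bond order is meant the Wiberg bond order in the IAO basis, by charge the IAO charge, at B3LYP-D3(BJ)/def2-SVP. Computed for the new bond, C8-C6 stands at 23% of its change in bond order at the transition state. For the carbon-oxygen bond, O2-C5 stands at 66% of its change in bond order. Over both bonds, the two forming and breaking bonds have made 44% of their change in bond order on average. As to where that places the saddle point on the path, the blind forecast that the transition state would be central holds: the transition state is central.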